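`COC(=O)[C:6](C)=[N+:3]=[N-:9].C1[CH:1]=[CH:2]1`

Notes to self on the addition of a diazo ester to cyclopropene. To the forecaster, the first thought on seeing the structures was a ring-forming addition of a three-atom unit across a double bond in one go. The forecaster reasoned that two sigma bonds are made and none is lost, so the step should give off a lot of energy. It reasoned that turning the double bond of the three-membered ring into a saturated ring bond would add to that release. The forecaster thought the ester group on C6 would make the dipole a poorer donor, and it thought the methyl group would add bulk at that carbon end. The forecaster argued that the alkene carbons of the small ring are already bent toward their product geometry, so the ring should need little distortion to react. From these points the forecaster expected a low barrier. On the bond lengths, the forecaster judged the carbon end of the dipole to be the more nucleophilic one, so the carbon-carbon contact should be the tighter of the two. It thought the quaternary centre growing at C6 would keep that bond somewhat stretched. The forecaster concluded that with both new bonds still long, and with so much energy given off, the transition state should lie early.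

Now what can be read off the drawings. The whole step is `COC(=O)[C:6](C)=[N+:3]=[N-:9].C1[CH:1]=[CH:2]1>>COC(=O)[C@@:6]1(C)[N:3]=[N:9][C@@H:2]2C[C@H:1]12`. To fix the names: partner A is `COC(=O)[C:6](C)=[N+:3]=[N-:9]`, which bears N3, C6 and N9, and partner B is `[CH:2]1=[CH:1]C1`, which bears C1 and C2. C6-C1 forms and N9-C2 forms, which closes a new five-membered ring fused onto the three-membered one. C1-C2 drops to a single bond, and so does N3-C6.

Geometry comes next. At the carbon end, the optimised saddle point has a C6-C1 distance of 2.29 Å at the transition state. The forecast of 2.30 Å for C6-C1 is 0.01 Å longer than the calculated value and counts as a hit. At the nitrogen end the same structure shows an N9-C2 distance of 2.30 Å. For that contact, the forecast of 2.50 Å for N9-C2 is 0.20 Å longer than the calculated value.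

Then the question of how far the bonds have come. A definition for later reading: by bond order is meant the Wiberg bond order in the IAO basis, by charge the IAO charge, at B3LYP-D3(BJ)/def2-SVP. Taking both new bonds, the bond order of C6-C1 at the transition state, 0.27, and that of N9-C2, 0.26, are about the same. In terms of progress, on average the two forming bonds stand at 27% of their change in bond order at the transition state. Regarding the place of the saddle point on the path, the blind forecast that the transition state would be early holds: this is an early transition state.

What does each molecule pay to reach that geometry? The convention for all energies in these notes: unless something else is named, an energy here is an electronic energy at ωB97M-V/def2-TZVP on geometries from B3LYP-D3(BJ)/def2-SVP in the gas phase, and a barrier is counted from the separated molecules. Splitting the cost by molecule, the electronic distortion energy of partner B at B3LYP-D3(BJ)/def2-SVP in the gas phase, 6.1 kcal/mol, is smaller than that of partner A, 15.5 kcal/mol. Set against this stands an electronic interaction energy of -14.6 kcal/mol between the two distorted partners at the transition state at B3LYP-D3(BJ)/def2-SVP in the gas phase.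

The other side of the path lies at a reaction energy of -58.6 kcal/mol in electronic energy between the separate, relaxed molecules of the two sides at ωB97M-V/def2-TZVP//B3LYP-D3(BJ)/def2-SVP in the gas phase.

Finally the height of the saddle point. A cheap functional for orientation yields a barrier in electronic energy above the separated molecules at PBE0-D3(BJ)/def2-SVP//B3LYP-D3(BJ)/def2-SVP in the gas phase that comes to 6.5 kcal/mol. The reference calculation arrives at a barrier in electronic energy above the separated molecules at ωB97M-V/def2-TZVP//B3LYP-D3(BJ)/def2-SVP in the gas phase that comes to 10.6 kcal/mol. On this height, the blind forecast of 10.0 kcal/mol for the barrier in electronic energy above the separated molecules at ωB97M-V/def2-TZVP//B3LYP-D3(BJ)/def2-SVP in the gas phase lies 0.6 kcal/mol under the calculated value and counts as a hit.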